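Which bonds have to be made and broken in `CC(C)(c1ccc(Cl)cc1)[C:2]#[CH:7].Cl[B:9](Cl)[Cl:5]>>CC(C)(c1ccc(Cl)cc1)/[C:2](=[CH:7]/[B:9](Cl)Cl)[Cl:5]`? C7-B9 forms, C2-Cl5 forms, and B9-Cl5 breaks. C7-C2 is drawn triple on the left and double on the right. B9 starts with three chlorines and keeps two, while Cl5 moves from B9 to C2. C7 carries its hydrogen on both sides, and C2 stays joined to the carbon bearing two methyl groups and the chlorophenyl ring. As drawn, from left to right, this step is a haloboration of an alkyne, boron and the halogen adding to one side over four centres.

That much can be read from the drawing, and the drawing gives no height. A careful reader has to ask three things. How high does the saddle point lie? From which starting point is that height counted? Does the number hold when the level of theory changes on the same geometries?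

A height needs stated terms. Throughout, unless something else is named, barriers are counted from the separated molecules and given in electronic energy, in the gas phase, at ωB97M-V/def2-TZVP//B3LYP-D3(BJ)/def2-SVP. On those terms the calculation finds a barrier that comes to 10.0 kcal/mol above the separated molecules, in electronic energy at ωB97M-V/def2-TZVP//B3LYP-D3(BJ)/def2-SVP in the gas phase.

Do the two molecules really start apart? The path has a minimum at its reactant end, the complex of the two partners, and a count can begin there. The same saddle point then carries a barrier that comes to 15.8 kcal/mol above the complex of the two partners, in electronic energy at ωB97M-V/def2-TZVP//B3LYP-D3(BJ)/def2-SVP in the gas phase. How far apart do the two zeros lie? Counted from the complex of the two partners the barrier in electronic energy at B3LYP-D3(BJ)/def2-SVP in the gas phase is 8.5 kcal/mol higher than counted from the separated molecules. Keep basis-set superposition in mind: with a double-zeta basis, partners that sit close use each other's basis functions, so the complex and the saddle point both come out a few kcal/mol too low relative to the separated molecules.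

These numbers all describe one saddle point. What remains open is the level: keep the geometries, change the method, and what comes out? Side by side, on the geometries optimised at B3LYP-D3(BJ)/def2-SVP, the saddle point's and those of the minima on both sides, the barrier in electronic energy above the separated molecules in the gas phase comes to 5.1 kcal/mol at B3LYP-D3(BJ)/def2-SVP, 13.1 kcal/mol at B3LYP/6-31G(d), 8.6 kcal/mol at M06-2X/6-31G(d), 2.1 kcal/mol at PBE0-D3(BJ)/def2-SVP and 10.0 kcal/mol at ωB97M-V/def2-TZVP. What does each change amount to against the level of the geometries? In electronic energy in the gas phase, the change from B3LYP-D3(BJ)/def2-SVP to B3LYP/6-31G(d)//B3LYP-D3(BJ)/def2-SVP raises the barrier, counted from the separated molecules, by 8.0 kcal/mol. For the second comparison, in electronic energy in the gas phase, the change from B3LYP-D3(BJ)/def2-SVP to M06-2X/6-31G(d)//B3LYP-D3(BJ)/def2-SVP raises the barrier, counted from the separated molecules, by 3.5 kcal/mol. And for the third, in electronic energy in the gas phase, the change from B3LYP-D3(BJ)/def2-SVP to PBE0-D3(BJ)/def2-SVP//B3LYP-D3(BJ)/def2-SVP lowers the barrier, counted from the separated molecules, by 3.0 kcal/mol.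

One question is left: where does the step lead? The path ends with a reaction energy that comes to -15.6 kcal/mol between the minima at the two ends of the path, in electronic energy at B3LYP-D3(BJ)/def2-SVP in the gas phase. The step shows a reaction energy that comes to -14.0 kcal/mol between the minima at the two ends of the path, in electronic energy at ωB97M-V/def2-TZVP//B3LYP-D3(BJ)/def2-SVP in the gas phase.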